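Study notes on one step: `C[C@@H]1CC[C@@H:6]2[C@]34O[C@](CC(C)C)(CC[C@@H]13)O[C@H]4OC(=O)C2.c1c2C([N:4]([O:2])C(=O)c2ccc1)=O>>C1C(=O)O[C@@H]2O[C@]3(CC(C)C)O[C@@]42[C:6]1CC[C@@H](C)[C@@H]4CC3.C1([N:4](C(=O)c2ccccc12)[OH:2])=O`.

The forecaster thought of O2 as an electrophilic oxygen radical that would take the tertiary hydrogen H6 from the ring-fusion carbon C6. The forecaster had the structures, the bonds that change, the method and the questions, and no number. It reasoned that the new oxygen-hydrogen bond would be relatively weak because the oxyl radical should be stabilized by delocalization onto nitrogen. The tertiary C6-H6 bond should be clearly stronger, so the step was expected to run uphill.

The forecaster judged that C6 would have little to stabilize the new radical. It expected no conjugation from the lactone carbonyl one methylene away. The forecaster argued that the oxygen on the neighbouring quaternary carbon and the ester would withdraw electron density inductively. That withdrawal should disfavour a polar transition state with partial positive charge on C6 and partial negative charge on the oxyl. Approach should be demanding too: the flat imide would have to come in along a nearly linear carbon-hydrogen-oxygen line, at a ring-fusion site beside a quaternary centre. From all this the forecaster guessed a figure for the barrier.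

Since the step was expected to run uphill, the transition state should be late. The forecaster pictured H6 closer to O2 than to C6. It guessed a figure for each of these two lengths.

As drawn, H6 leaves C6 and bonds to O2, and C6 becomes a carbon radical.

The reaction is a hydrogen atom transfer to the phthalimide N-oxyl radical.

The origin of both geometries and energies is OrbMol v2, which is a neural network potential. The potential aims to copy ωB97M-V/def2-TZVPD. A small network taught on related steps at the potential's target DFT level corrected each electronic energy.

The zero is the two partners' complex, in gas-phase electronic energy.

How high is the step? The calculation gives a 24.3 kcal/mol barrier. The blind forecast of 20.0 kcal/mol for the barrier was 4.3 kcal/mol too low. The barrier counts from one arrangement and conformer of the partners, and a lower one may exist.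

For the step overall, the energies give a 16.1 kcal/mol reaction energy from one end of the path to the other, where the products stay together as one complex.

Now the geometry, one bond at a time. The bond that breaks comes with a C6-H6 separation of 1.09 Å at the path's start, then C6-H6 at 1.35 Å at the transition state. The guess of 1.33 Å for C6-H6 turned out 0.02 Å too short.

For the imide nitrogen and its oxygen, the optimised structures have N4-O2 at 1.25 Å at the path's reactant end, N4-O2 at 1.33 Å in the transition state and N4-O2 at 1.36 Å at the product end.

The bond that forms comes last in these notes, with H6-O2 measuring 0.98 Å at the product end and H6-O2 at 1.19 Å in the transition structure. The guess of 1.19 Å for H6-O2 proved right to the printed digit. Electronic energies include no zero-point energy, while a hydrogen moves in this step.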